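Question: what happens to the bonds in `C[C:3](=O)[N:1](C)/[C:9](C)=[N:4]/c1ccco1>>C[C:3](=O)[N:4](c1ccco1)/[C:9](C)=[N:1]/C`, and what can be said of the barrier of this step and of a further step of its class?

As drawn, from left to right, this step is a 1,3-shift of an acyl group between the two nitrogens of an amidine.

C3-N4 has to form and C3-N1 has to break. The reactant is an open-chain amidine: C9 carries a methyl group, a single bond to N1 and a double bond to N4. N1 is the acylated nitrogen; besides C9 it bears a methyl group and the acetyl group, whose carbonyl carbon is C3. C3 carries a methyl group and the carbonyl oxygen. N4 is the imine nitrogen, and its other partner is a furan ring, joined through the ring carbon next to the ring oxygen. In the product C3 stands on N4, which bears three carbon partners: C3, C9 and that furan carbon. N1-C9 rises to a double bond and C9-N4 drops to a single bond. N1, left with C9 and its methyl group, is the imine nitrogen of the product.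

The barriers told here are electronic energies, all at B3LYP-D3(BJ)/def2-SVP; the geometries are those optimised in the gas phase, and a solvent model enters by single-point energies on them; a barrier is counted from the reactant at its lowest located minimum. The barrier of this step is 31.9 kcal/mol in the gas phase, 30.0 kcal/mol in a conductor-like polarizable continuum model of acetonitrile: the change of medium shifts the barrier by -1.9 kcal/mol. In the class as counted, 86 steps, the median of the shifts is -2.1 kcal/mol, and -3.8 kcal/mol to -0.8 kcal/mol is the span of eight in ten; this step belongs to those counted and lies within that span. Turning to a further step of this class, to get the barrier in the conductor-like model of acetonitrile, take 2.1 kcal/mol off the one in the gas phase; the margin on that is 1.7 kcal/mol, the span's greatest distance from the median; that margin is on the change of medium alone; more than half of the median shift is margin here (1.7 kcal/mol of 2.1 kcal/mol): the direction carries to a further step, the size much less so. Taking this step as the case, 31.9 kcal/mol less 2.1 kcal/mol is 29.8 kcal/mol; the calculation in the conductor-like model of acetonitrile gives 30.0 kcal/mol, so that 0.2 kcal/mol lies between the two, inside the margin; had nothing been taken off, 1.9 kcal/mol would lie between the two.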